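A: The forecaster could see the drawn structures, the bonds that change, the level and the medium, but it could see no number of the calculation.

B: Then start with the drawing.

A: The step as drawn is `C[C@H:2](c1ccoc1)[c:9]1[n:7][o:6][c:1](=O)[o:3]1>>C[C@H:2](c1ccoc1)[N:7]=[C:9]=[O:3].O=[C:1]=[O:6]`. As drawn, from left to right, this step is a loss of carbon dioxide from a dioxazolone to an isocyanate (the Lossen type).

B: What does the left side hold?

A: A five-membered ring of C9, N7, O6, C1 and O3, with a carbonyl oxygen outside the ring on C1. C9 carries C2, and C2 carries a methyl group, a hydrogen and a furan ring.

B: And the right side?

A: Two molecules. C2 sits on N7, and N7, C9 and O3 form the isocyanate unit, while C1 and O6 leave with the carbonyl oxygen as carbon dioxide.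

B: Which bonds change, then?

A: C2-N7 forms, while C2-C9, N7-O6 and C1-O3 break.

B: How high did the forecaster put the climb from that?

A: The forecaster reasoned that the fragile nitrogen-oxygen bond and the stable products would give a strong driving force. It argued that the bond breaking and the migration would still have to go in concert, and that this would cost energy. It thought that the furan ring on C2 would stabilise partial positive character on the migrating carbon, which would ease the barrier.

B: And the structure at the top?

A: It pictured C2 bridging C9 and N7, with C2-C9 clearly stretched.

B: What about the ring bond at C1?

A: The forecaster expected C1-O3 to be only moderately stretched. It reasoned that carbon dioxide would not yet have departed at that point.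

B: So where on the path should the saddle point sit?

A: The forecaster concluded that the transition state would sit in the middle, since heavy bond reorganisation would be under way while the isocyanate would not yet be linear.

B: Now the calculation. Start with the energies.

A: The level is ωB97M-V/def2-TZVP//B3LYP-D3(BJ)/def2-SVP in the gas phase and the energies are given in electronic energy, unless something else is named; a barrier is counted from the minimum at the reactant end of the path. The step as a whole comes with a reaction energy in electronic energy between the minima at the two ends of the path at ωB97M-V/def2-TZVP//B3LYP-D3(BJ)/def2-SVP in the gas phase that comes to -40.7 kcal/mol.

B: And the climb to the saddle point?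

A: Keeping the structures of the saddle point and of the minima on both sides as B3LYP-D3(BJ)/def2-SVP gave them, the barrier in electronic energy above the minimum at the reactant end of the path in the gas phase is 35.7 kcal/mol at B3LYP-D3(BJ)/def2-SVP, 35.2 kcal/mol at B3LYP-D3(BJ)/6-31G(d), 32.5 kcal/mol at B3LYP-D3(BJ)/def2-TZVP, 46.6 kcal/mol at M06-2X/6-31G(d) and 40.5 kcal/mol at ωB97M-V/def2-TZVP. The blind forecast of 32.0 kcal/mol for the barrier in electronic energy above the minimum at the reactant end of the path at ωB97M-V/def2-TZVP//B3LYP-D3(BJ)/def2-SVP in the gas phase came out 8.5 kcal/mol too low.

B: On to the geometry, with the bond that C2 has to leave.

A: For that bond the calculation has C2-C9 measuring 1.49 Å at the reactant end of the path and C2-C9 measuring 1.58 Å at the transition state. The forecast of 2.05 Å for C2-C9 came out 0.47 Å too long.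

B: And the ring bond at C1?

A: The optimised structures hold C1-O3 measuring 1.39 Å at the reactant end of the path and C1-O3 measuring 2.13 Å at the transition state. The forecast of 1.72 Å for C1-O3 came out 0.41 Å too short.

B: The two bonds left on the list?

A: The saddle point places C2-N7 measuring 2.24 Å and N7-O6 measuring 1.93 Å.

B: How far has each bond come in terms of bonding?

A: Bond orders are Wiberg bond orders in the IAO basis and charges are IAO charges, at B3LYP-D3(BJ)/def2-SVP. C2-N7 has covered 11% of the way to its product bond order at the transition state, and C2-C9 has covered 20% of the way to its product bond order. N7-O6 has covered 64% of the way to its product bond order, and C1-O3 has covered 80% of the way to its product bond order. The bond order of C2-C9 at the transition state, 0.79, is larger than that of N7-O6, 0.35, and the bond order of N7-O6 at the transition state, 0.35, is larger than that of C1-O3, 0.20.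

B: What happens on the oxygen that stays with the isocyanate?

A: O3 has a charge of -0.31 e on O3 at the reactant end of the path and a charge of -0.49 e on O3 at the transition state.

B: What motion crosses the saddle point?

A: The calculation has a single imaginary frequency of 420i cm-1 there. Of the stretching of the four forming and breaking bonds in the imaginary mode, N7-O6 makes up 45%, and of the stretching of the four forming and breaking bonds in the imaginary mode, C1-O3 makes up 41%.

B: And the average over the four bonds?

A: The four forming and breaking bonds have made 44% of their change in bond order on average at the transition state, with a synchronicity of 0.57 at the transition state.

B: Where does that put the transition state on the path?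

A: The blind forecast that the transition state would be central holds: this is a central transition state.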